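Student: How high is the barrier for this step, and what does its transition state look like?

Tutor: Let us begin with somebody who had only the drawing. A forecaster saw the structures, the bonds that change, the level, the medium and what was asked, and it saw no number of the calculation. Here is the drawing: `CCc1cccc([C:8]#[N+:9][S-:1])c1.[CH2:5]=[CH2:6]>>CCc1cccc([C:8]2=[N:9][S:1][CH2:6][CH2:5]2)c1`. As drawn, from left to right, this step is a 1,3-dipolar cycloaddition of a nitrile sulfide to an alkene. Partner A is `CCc1cccc([C:8]#[N+:9][S-:1])c1`, which bears S1, C8 and N9, and partner B is `[CH2:5]=[CH2:6]`, which bears C5 and C6.

Read the left side slowly. C8 is bonded to the ring that carries the ethyl group and, by a triple bond, to N9. N9 is bonded to S1, and the formal charges sit on these two atoms, plus on N9 and minus on S1. C5 and C6 are joined by a double bond. The product on the right holds a five-membered ring. Two bonds must form, C8-C5 and S1-C6. C5-C6 drops to a single bond, and the triple bond C8-N9 is drawn as a double bond on the right.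

Now follow the forecaster. It reasoned that the aryl ring on C8 would make that terminus the electrophilic one. The forecaster expected the carbon-carbon contact to be the shorter of the two, since that end would engage the alkene. It reasoned that the larger radius of sulfur and the weak overlap of its diffuse lone pair would keep the sulfur-carbon contact at a longer distance. The forecaster expected a strong release of energy, since two pi bonds would be traded for two sigma bonds. It reasoned that this release and a high-energy dipole would push the transition state toward the reactant side. The forecaster concluded that the same combination should keep the barrier in check and make the transition state early.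

Now we can turn to the calculation. The path runs in one stage, and its saddle point has a single imaginary frequency of 324i cm-1. Next comes the height of that saddle point. Barriers are counted from the separated molecules; unless something else is named they are given in electronic energy, in the gas phase, at ωB97M-V/def2-TZVP//B3LYP-D3(BJ)/def2-SVP. A preliminary figure is a barrier of 4.0 kcal/mol in electronic energy above the separated molecules at B3LYP-D3(BJ)/def2-SVP in the gas phase. The main figure is a barrier of 8.3 kcal/mol in electronic energy above the separated molecules at ωB97M-V/def2-TZVP//B3LYP-D3(BJ)/def2-SVP in the gas phase. The blind forecast of 14.0 kcal/mol for the barrier in electronic energy above the separated molecules at ωB97M-V/def2-TZVP//B3LYP-D3(BJ)/def2-SVP in the gas phase was 5.7 kcal/mol too high.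

For the whole step, the calculation has a reaction energy in electronic energy between the separate, relaxed molecules of the two sides at ωB97M-V/def2-TZVP//B3LYP-D3(BJ)/def2-SVP in the gas phase that comes to -52.6 kcal/mol. What does it cost each partner to take on its shape at the saddle point? The electronic distortion energy of partner A at B3LYP-D3(BJ)/def2-SVP in the gas phase, 13.9 kcal/mol, is larger than that of partner B, 3.3 kcal/mol. Against that stands an electronic interaction energy of -13.1 kcal/mol between the two distorted partners at the transition state at B3LYP-D3(BJ)/def2-SVP in the gas phase.

Look at the frontier orbitals next. Partner A has the HOMO of partner A at -5.7 eV at B3LYP-D3(BJ)/def2-SVP and the LUMO of partner A at -1.9 eV at B3LYP-D3(BJ)/def2-SVP. Partner B has the HOMO of partner B at -7.5 eV at B3LYP-D3(BJ)/def2-SVP and the LUMO of partner B at 0.1 eV at B3LYP-D3(BJ)/def2-SVP. The gap from the HOMO of partner A to the LUMO of partner B at B3LYP-D3(BJ)/def2-SVP, 5.8 eV, and the gap from the HOMO of partner B to the LUMO of partner A at B3LYP-D3(BJ)/def2-SVP, 5.6 eV, are about the same.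

Now take the geometry, one contact at a time. The optimised structure has C8-C5 measuring 2.27 Å at the transition state. The forecast of 2.25 Å for C8-C5 was 0.02 Å too short, which counts as a hit. At the sulfur end, the same structure has S1-C6 measuring 2.75 Å. The forecast of 2.50 Å for S1-C6 was 0.25 Å too short. For comparison, the path ends with C8-C5 measuring 1.53 Å at the product end of the path and S1-C6 measuring 1.85 Å.

That leaves one question: how far along is the step at its saddle point? By bond order is meant the Wiberg bond order in the IAO basis, by charge the IAO charge, at B3LYP-D3(BJ)/def2-SVP. The two new contacts carry a bond order of 0.27 for C8-C5 at the transition state and a bond order of 0.25 for S1-C6. The two old multiple bonds stand at a bond order of 2.12 for C8-N9 and a bond order of 1.71 for C5-C6. C8-C5 has covered 28% of the way to its product bond order, and S1-C6 has covered 26% of the way to its product bond order. On average the two forming bonds stand at 27% of their change in bond order. The blind forecast that the transition state would be early holds: the transition state is early.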